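What strikes the eye first in `[CH:2]#[CH:8].Cl[B:3](c1ccccc1)[Cl:6]>>Cl[B:3](c1ccccc1)/[CH:2]=[CH:8]\[Cl:6]`? The forecaster thought of that boron as an electrophile whose Lewis acidity the chlorines and the ring should temper but not remove. Before following that thought, the drawing itself can be read. Acetylene carries only its two hydrogens. The boron atom carries a phenyl ring and two chlorines, and only Cl6 moves. C2-B3 forms, C8-Cl6 forms, B3-Cl6 breaks, and C2-C8 drops to a double bond. In the product, boron keeps its ring and its other chlorine, and boron and Cl6 stand on the same side of the new double bond.

As drawn, from left to right, this step is a haloboration of an alkyne, boron and the halogen adding to one side over four centres.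

Partner A is `[CH:2]#[CH:8]`, which bears C2 and C8, and partner B is `Cl[B:3]([Cl:6])c1ccccc1`, which bears B3 and Cl6.

The forecaster reasoned that the alkyne pi bond would act as the nucleophile toward boron. It reasoned that boron-carbon bonding should be well established at the transition state, with C2-B3 close to a long single bond. The forecaster expected B3-Cl6 to be stretched past its normal length and still unsevered at that point. The forecaster reasoned that the height of the barrier should come from the four-centre arrangement and from the bent path of the chlorine. The forecaster judged that the forming bond and the breaking bond should stand at like stages of their change, so the transition state would be central.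

So much can be drawn from structures alone. A sceptic now wants each of these items tested, one at a time, and begins with the orbitals. Which pairing of occupied and empty orbitals lies closer? The gap from the HOMO of partner B to the LUMO of partner A at B3LYP-D3(BJ)/def2-SVP, 8.3 eV, is larger than the gap from the HOMO of partner A to the LUMO of partner B at B3LYP-D3(BJ)/def2-SVP, 5.9 eV. Behind that comparison stand the two levels of the closer pair, the HOMO of partner A at -8.0 eV at B3LYP-D3(BJ)/def2-SVP and the LUMO of partner B at -2.1 eV at B3LYP-D3(BJ)/def2-SVP.

Next, the geometry. How close has boron come to C2 at the top of the path? The new bond settles at a C2-B3 distance of 1.56 Å at the product end of the path, and the transition state has a C2-B3 distance of 1.72 Å at the transition state. The forecast of 1.80 Å for C2-B3 came out 0.08 Å too long, which counts as a hit.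

And how much has boron let go of Cl6? The path opens with a B3-Cl6 distance of 1.77 Å at the reactant end of the path and passes through a B3-Cl6 distance of 1.97 Å at the transition state. The forecast of 2.05 Å for B3-Cl6 came out 0.08 Å too long, which counts as a hit.

One distance remains, that of the chlorine to its new carbon. The calculation reports a C8-Cl6 distance of 2.42 Å and a C8-Cl6 distance of 1.74 Å at the product end of the path.

Lengths say where the atoms are, but they say nothing about where the electrons have gone. Does charge pass between the partners on the way up? Bond orders are Wiberg bond orders in the IAO basis and charges are IAO charges, at B3LYP-D3(BJ)/def2-SVP. Partner A has given up 0.27 e of charge at the transition state, and partner B has taken up 0.27 e of charge at the transition state. On which atoms does this show? C8 has a charge of -0.19 e on C8 at the reactant end of the path and then a charge of 0.02 e on C8 at the transition state. Cl6 has a charge of -0.07 e on Cl6 at the reactant end of the path and then a charge of -0.17 e on Cl6 at the transition state.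

A geometry and a set of charges carry no price, and the price needs energies. What does it cost to reach this structure? What follows is free energy (harmonic, 1 atm) at ωB97M-V/def2-TZVP on geometries from B3LYP-D3(BJ)/def2-SVP in the gas phase wherever nothing else is named, with each barrier counted from the complex of the two partners. Distortion is one item of the account: the electronic distortion energy of partner B at B3LYP-D3(BJ)/def2-SVP in the gas phase, 25.4 kcal/mol, is larger than that of partner A, 13.2 kcal/mol. The other item is an electronic interaction energy of -19.4 kcal/mol between the two distorted partners at the transition state at B3LYP-D3(BJ)/def2-SVP in the gas phase. How high, then, is the climb? One figure is a 19.3 kcal/mol barrier in electronic energy above the separated molecules at B3LYP-D3(BJ)/def2-SVP in the gas phase. The figure to test is a 28.9 kcal/mol barrier in free energy (harmonic, 1 atm) above the complex of the two partners at ωB97M-V/def2-TZVP//B3LYP-D3(BJ)/def2-SVP in the gas phase. The blind forecast of 24.0 kcal/mol for the barrier in free energy (harmonic, 1 atm) above the complex of the two partners at ωB97M-V/def2-TZVP//B3LYP-D3(BJ)/def2-SVP in the gas phase came out 4.9 kcal/mol too low.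

What lies at the far end of the path in energy? Next comes a reaction energy of -7.4 kcal/mol in free energy (harmonic, 1 atm) between the minima at the two ends of the path at ωB97M-V/def2-TZVP//B3LYP-D3(BJ)/def2-SVP in the gas phase.

One question is left: where on the path does the transition state stand? A length cannot answer it alone, and the bond orders have to be consulted. The transition state has a C2-B3 bond order of 0.63 at the transition state and a B3-Cl6 bond order of 0.78, with a C8-Cl6 bond order of 0.27. The path runs in one stage. C2-B3 has covered 62% of the way to its product bond order at the transition state, C8-Cl6 has covered 25% of the way to its product bond order, and B3-Cl6 has covered 35% of the way to its product bond order. The forming C2-B3 bond is thus further along than the breaking B3-Cl6 bond, whereas the forecaster had expected like stages. On average the three forming and breaking bonds stand at 41% of their change in bond order. The blind forecast that the transition state would be central holds: the transition state is central.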